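The structures as drawn already say much about the two reacting ends. In `[CH2:3]=[N+:6]([O-:4])C1CC1` the nitrogen N6 carries a cyclopropyl group and the oxygen O4, and its double bond runs to C3, an unsubstituted methylene end. In `[CH:2]#[C:7]Cc1ccoc1` the terminal alkyne carbon C2 bears one hydrogen, whereas C7 carries a methylene group that links it to a furan ring. The reaction as drawn is `C1CC1[N+:6](=[CH2:3])[O-:4].c1cc(C[C:7]#[CH:2])co1>>c1cc(C[C:7]2=[CH:2][CH2:3][N:6](C3CC3)[O:4]2)co1`. As drawn, from left to right, this step is a 1,3-dipolar cycloaddition of a nitrone to an alkyne. Two bonds form, C3-C2 and O4-C7. The product holds a five-membered ring of C7, C2, C3, N6 and O4.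

From these structures, the forecaster reasoned that the methylene spacer would insulate the triple bond from the furan ring. It concluded that little push-pull activation would be available. The forecaster expected the wider frontier orbital gap of an alkyne to put the barrier above that of the corresponding alkene addition. For the reaction energy, the forecaster reasoned that strong new single bonds would replace two pi bonds. It expected the weak nitrogen-oxygen single bond and the new ring to cut into that gain.

The level is ωB97M-V/def2-TZVP//B3LYP-D3(BJ)/def2-SVP in the gas phase, the energies are given in electronic energy and a barrier is counted from the separated molecules, unless something else is named. The calculation gives a barrier of 11.2 kcal/mol in electronic energy above the separated molecules at ωB97M-V/def2-TZVP//B3LYP-D3(BJ)/def2-SVP in the gas phase. The blind forecast of 16.0 kcal/mol for the barrier in electronic energy above the separated molecules at ωB97M-V/def2-TZVP//B3LYP-D3(BJ)/def2-SVP in the gas phase lies 4.8 kcal/mol over the calculated value.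

The same saddle point can be quoted in other kinds of energy. With the vibrational ground state included, the climb comes out as a barrier of 12.4 kcal/mol in electronic energy with zero-point energy above the separated molecules at ωB97M-V/def2-TZVP//B3LYP-D3(BJ)/def2-SVP in the gas phase. Enthalpy gives a barrier of 11.9 kcal/mol in enthalpy above the separated molecules at ωB97M-V/def2-TZVP//B3LYP-D3(BJ)/def2-SVP in the gas phase. The next kind of energy brings a barrier of 25.4 kcal/mol in free energy (harmonic, 1 atm) above the separated molecules at ωB97M-V/def2-TZVP//B3LYP-D3(BJ)/def2-SVP in the gas phase.

The treatment of low modes after Grimme places each vibration's entropy between that of a harmonic oscillator and that of a free rotor, closer to the rotor the softer the vibration, and it leaves zero-point energy and enthalpy harmonic. That treatment yields a barrier of 26.2 kcal/mol in free energy (low modes after Grimme, 1 atm) above the separated molecules at ωB97M-V/def2-TZVP//B3LYP-D3(BJ)/def2-SVP in the gas phase. A change of standard state gives a barrier of 23.5 kcal/mol in free energy (harmonic, 1 M) above the separated molecules at ωB97M-V/def2-TZVP//B3LYP-D3(BJ)/def2-SVP in the gas phase. The corresponding figure with the soft vibrations treated after Grimme is a barrier of 24.3 kcal/mol in free energy (low modes after Grimme, 1 M) above the separated molecules at ωB97M-V/def2-TZVP//B3LYP-D3(BJ)/def2-SVP in the gas phase.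

The count also has a second possible zero, the complex that the two partners form. From there the calculation has a barrier of 18.6 kcal/mol in electronic energy above the complex of the two partners at ωB97M-V/def2-TZVP//B3LYP-D3(BJ)/def2-SVP in the gas phase. The same zero, taken in another kind of energy, gives a barrier of 21.5 kcal/mol in free energy (harmonic, 1 M) above the complex of the two partners at ωB97M-V/def2-TZVP//B3LYP-D3(BJ)/def2-SVP in the gas phase. Counted from the complex of the two partners the barrier in electronic energy at B3LYP-D3(BJ)/def2-SVP in the gas phase is 9.3 kcal/mol higher than counted from the separated molecules. Keep basis-set superposition in mind: with a double-zeta basis, partners that sit close use each other's basis functions, so the complex and the saddle point both come out a few kcal/mol too low relative to the separated molecules.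

The step leads to the five-membered ring. The path ends at a reaction energy of -43.7 kcal/mol in electronic energy between the minima at the two ends of the path at ωB97M-V/def2-TZVP//B3LYP-D3(BJ)/def2-SVP in the gas phase. Its geometry level alone gives a reaction energy of -41.2 kcal/mol in electronic energy between the minima at the two ends of the path at B3LYP-D3(BJ)/def2-SVP in the gas phase. The step has a reaction energy of -54.2 kcal/mol in electronic energy between the separate, relaxed molecules of the two sides at ωB97M-V/def2-TZVP//B3LYP-D3(BJ)/def2-SVP in the gas phase. The blind forecast of -40.0 kcal/mol for the reaction energy in electronic energy between the separate, relaxed molecules of the two sides at ωB97M-V/def2-TZVP//B3LYP-D3(BJ)/def2-SVP in the gas phase lies 14.2 kcal/mol over the calculated value.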